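Which bond has to be made, and which broken, in `C/[N:7]=[C:2](\C1CC1)[CH-:3][N+:8]#[C:5]c1ccc(Cl)cc1>>C[n:7]1[c:2](C2CC2)[cH:3][n:8][c:5]1-c1ccc(Cl)cc1`?

The step drawn here, read from left to right, is a ring closure of a C-imidoyl nitrile ylide to an imidazole.

C5-N7 is the one bond you have to make, and the drawing shows you no bond that comes apart. Now take the reactant atom by atom, because you need to see where the two ends of that new bond sit. What do you read along its chain? N7 carries a methyl group and has a double bond to C2. C2 carries a cyclopropyl group and has a single bond to C3. C3 carries one hydrogen and the formal negative charge, and it has a single bond to N8. N8 carries the formal positive charge and has a triple bond to C5. C5 carries a para-chlorophenyl group. You now have an open chain of five atoms, with N7 at one end and C5 at the other, and C5-N7 closes it. What happens to the bonds in between? C2-N7 drops to a single bond, C3-C2 rises to a double bond, and the triple bond C5-N8 becomes a double bond. What is new in the product? It has a five-membered ring and no formal charge on any atom. In that ring N7 bears the methyl group, and C5, now bonded to both nitrogens, bears the para-chlorophenyl group.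

The two barriers told here count from the reactant at its lowest located minimum; in this class one molecule passes through the saddle point; all at B3LYP-D3(BJ)/def2-SVP, geometries and harmonic frequencies too, as an ideal gas at 298.15 K and 1 atm. To the electronic barrier are added the changes in zero-point energy and thermal enthalpy and the entropy term, which is minus the temperature times the change in entropy. On this step a correction of -0.3 kcal/mol links the electronic barrier, 1.9 kcal/mol, to the barrier in free energy, 1.6 kcal/mol. Four in five of 77 counted steps of the class show a correction from +0.1 kcal/mol to +1.2 kcal/mol, median +0.6 kcal/mol; this step's correction lies under that range. The electronic barrier of a further step, raised by 0.6 kcal/mol, estimates the barrier in free energy; the margin, 0.6 kcal/mol, was enough for at least four in five counted steps. This step's own sum, 2.5 kcal/mol, misses the computed 1.6 kcal/mol by 0.9 kcal/mol: outside the margin.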